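The 4-pyridyl member: `CO[C:6]1=[N:3][C@@H:2](c2ccncc2)[CH2:7]1>>CO[C:6](/[N:3]=[CH:2]\c1ccncc1)=[CH2:7]`. The phenyl member: `CO[C:6]1=[N:3][C@H:2](c2ccccc2)[CH2:7]1>>CO[C:6](/[N:3]=[CH:2]\c1ccccc1)=[CH2:7]`. The two reactions shown share their class: either one, taken from left to right as drawn, is a four-electron ring opening of a 1-azetine.

Both members share the same four ring atoms, C2, N3, C6 and C7, and the same methoxy group on C6. On the left-hand side of each stands the closed four-membered ring, with C6 double-bonded to N3 and C7 a methylene carbon joined to both C6 and C2. On the right-hand side stands an open chain, running from a methylene end at C7 through C6 and N3 to C2. C7-C2 breaks. C7-C6 rises to a double bond. N3-C2 rises to a double bond. C6-N3 drops to a single bond.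

The one group that differs is the ring on C2: the 4-pyridyl member carries a 4-pyridyl ring there, the phenyl member a phenyl ring. These two rings differ at the position opposite their point of attachment, which holds a nitrogen in the 4-pyridyl member and a carbon with its hydrogen in the phenyl member. That position stands four bonds from C2. C2 is an atom whose bonds change, and the group is attached directly to it on both sides of each reaction: in the ring between N3 and C7 on the left-hand side, at the end of the chain on the right-hand side.

Only the level changes; the reaction energies stay electronic and in the gas phase; the four numbers rest on the structures optimised at B3LYP-D3(BJ)/def2-SVP; a reaction energy is, for both members, the difference between the reactant and the product, each at its lowest located minimum, left-hand side subtracted from right-hand side; two reaction energies within 1.0 kcal/mol of each other are too close to call; otherwise the more negative one is named as the lower. The 4-pyridyl member has a reaction energy of 3.6 kcal/mol at B3LYP-D3(BJ)/def2-SVP, the phenyl member one of 2.2 kcal/mol: a difference of 1.4 kcal/mol, and the phenyl member lies lower. For the reaction energy at ωB97M-V/def2-TZVP the calculation returns 9.7 kcal/mol for the 4-pyridyl member and 8.0 kcal/mol for the phenyl member; the two differ by 1.7 kcal/mol, with the phenyl member the lower. On paper, the phenyl member's reaction forwards and the 4-pyridyl member's backwards add up to an exchange, whose energy is the phenyl member's reaction energy less the 4-pyridyl member's. Between B3LYP-D3(BJ)/def2-SVP and ωB97M-V/def2-TZVP the shifts in reaction energy are +6.1 kcal/mol for the 4-pyridyl member, +5.8 kcal/mol for the phenyl member; the difference was -1.4 kcal/mol and becomes -1.7 kcal/mol: a change of 0.3 kcal/mol. From 336 reactions of this class 399 pairs were formed and counted: signs aside, the median is 5.2 kcal/mol for a reaction energy's shift and 0.8 kcal/mol for a difference's change, and 1.6 kcal/mol bounds the change in eight pairs out of ten; for the 308 pairs that can be ranked at B3LYP-D3(BJ)/def2-SVP, the ranking at ωB97M-V/def2-TZVP is the same in 261, reversed in none and too close to call in 47; that count includes this pair. On a further pair from this class, no correction is applied: the difference at B3LYP-D3(BJ)/def2-SVP is taken over at ωB97M-V/def2-TZVP, and eight times out of ten that misses by 1.6 kcal/mol or less; the ranking is kept in 261 of 308 ranked pairs; one reaction energy alone shifts by 5.2 kcal/mol in the median, at least double the 0.8 kcal/mol of a difference; the counts compare one setting with the other and give no verdict on either level. This pair's own difference changes by 0.3 kcal/mol between the two settings, within the rule's 1.6 kcal/mol; the phenyl member stays the lower member, at B3LYP-D3(BJ)/def2-SVP and at ωB97M-V/def2-TZVP.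

How often such an estimate holds was counted on some computed cases of the class; for further cases it may hold less often.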